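`COC(=O)c1cc[c:8]([O:7][C:1](SC)=[S:5])cc1`

What does it cost C8 to trade its oxygen for a sulfur?

I start from the drawing: `COC(=O)c1cc[c:8]([O:7][C:1](SC)=[S:5])cc1>>COC(=O)c1cc[c:8]([S:5][C:1](SC)=[O:7])cc1`. As drawn, from left to right, this step is a 1,3 shift of an aryl group from oxygen to sulfur in O-aryl thiono compounds.

Now I read the structures. The benzene ring has six atoms. C8 is one of them, and the ring carries an ester group para to it. O7 links C8 to C1. On the left, C1 is double-bonded to S5, singly bonded to O7, and also bears a methylthio group. On the right, C1 is double-bonded to O7 and singly bonded to S5, and the methylthio group stays where it was.

I list the changes. C8-S5 is a new bond. C8-O7 breaks. O7-C1 rises to a double bond. C1-S5 drops to a single bond. C1 keeps both of its neighbours, then. Only C8 changes partner.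

That leaves me with questions. Does the path pause anywhere on its way across? Does C8 hold both atoms at once at the saddle point? Which bond has come further there? Does charge shift between O7 and S5?

I settle the shape of the path now. Along the path the bonds change in one stage. The saddle point has a single imaginary frequency of 563i cm-1.

Next come the distances. My two yardsticks are C8-O7 measuring 1.39 Å at the reactant end of the path and C8-S5 measuring 1.78 Å at the product end of the path. The optimised structure in between has C8-S5 at 2.29 Å and C8-O7 at 1.85 Å at the transition state. C8 does hold both atoms there.

How far has each bond come? Lengths alone leave that open, and I turn to bond orders. Charges are IAO charges and bond orders are Wiberg bond orders in the IAO basis, at B3LYP-D3(BJ)/def2-SVP. C8-S5 has made 52% of its change in bond order at the transition state, and C8-O7 has made 54% of its change in bond order. I read C8-S5 with a bond order of 0.54 and C8-O7 with a bond order of 0.44. I also get a synchronicity of 0.99 at the transition state. At C1 I find O7-C1 with a bond order of 1.42 at the transition state and C1-S5 with a bond order of 1.32. As for its place between reactant and product, the transition state is central.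

Now the charge. For the leaving atom, I set O7 with a charge of -0.29 e at the reactant end of the path beside O7 with a charge of -0.37 e at the transition state. For the arriving atom, I set S5 with a charge of -0.15 e at the reactant end of the path beside S5 with a charge of -0.02 e at the transition state.

That brings me back to the cost I asked about. Energies are given in free energy (harmonic, 1 M) at ωB97X-D/def2-TZVP//B3LYP-D3(BJ)/def2-SVP in the gas phase and a barrier is counted from the minimum at the reactant end of the path, unless something else is named. The step carries a barrier of 40.2 kcal/mol in free energy (harmonic, 1 M) above the minimum at the reactant end of the path at ωB97X-D/def2-TZVP//B3LYP-D3(BJ)/def2-SVP in the gas phase. Where does it end? The calculation assigns it a -15.2 kcal/mol reaction energy in free energy (harmonic, 1 M) between the minima at the two ends of the path at ωB97X-D/def2-TZVP//B3LYP-D3(BJ)/def2-SVP in the gas phase.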